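Start with what is drawn. The first partner is `CC[N+:2](=[CH2:5])[O-:3]`: N2 carries a formal positive charge, an ethyl group, a double bond to the bare methylene carbon C5, and the negatively charged oxygen O3. The other partner is `CO[C:9]#[CH:6]`: a triple bond between C6, which carries only a hydrogen, and C9, which carries a methoxy group. The product is `CC[N:2]1[CH2:5][CH:6]=[C:9](OC)[O:3]1`, a ring of five atoms in which the methoxy group sits on the carbon next to the ring oxygen, and the ethyl group is still on nitrogen.

Comparing the two sides gives the bookkeeping. Two bonds form: C5-C6 forms between the methylene end and the unsubstituted alkyne carbon, and O3-C9 forms between the oxide oxygen and the methoxy-bearing carbon. C5-N2 drops to a single bond. C6-C9 goes from a triple bond as drawn to the double bond of the ring. The formal charges on N2 and O3 are gone in the product. At the saddle point the reacting atoms form a ring of five atoms.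

That leaves the questions a drawing cannot settle. Is there a stop on the way, or does the ring close in one go? Where on the path does the top of the hill lie? How high is it? And where do the two new bonds stand at the top and near the end?

On the matter of a stop, the path runs in one stage. Two conventions are needed for what comes next. For the bonds, the charges are IAO charges and the bond orders are of Wiberg's kind, in the IAO basis. For the energies, what follows is electronic energy at B3LYP-D3(BJ)/def2-SVP in the gas phase wherever nothing else is named, with each barrier counted from the complex of the two partners.

Now walk along from the reactant end and look for the top of the hill, keeping an eye on the two gaps that have to close, one between carbons and one between oxygen and carbon. In the calculation, at 35% of the stretch of the path in which the bonds change the electronic energy at B3LYP-D3(BJ)/def2-SVP in the gas phase is 14.2 kcal/mol above the complex of the two partners, with C5-C6 at 2.17 Å (bond order 0.34), O3-C9 at 2.25 Å (0.25). This is the saddle point itself: the transition state lies at 35% of the stretch of the path in which the bonds change, and judged by how far the bond changes have come, the transition state is early. The height to be crossed is a barrier of 14.2 kcal/mol in electronic energy above the complex of the two partners at B3LYP-D3(BJ)/def2-SVP in the gas phase. Re-evaluating the energy on the same geometries yields a barrier of 17.4 kcal/mol in electronic energy above the complex of the two partners at ωB97M-V/def2-TZVP//B3LYP-D3(BJ)/def2-SVP in the gas phase.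

How do the two new bonds progress beyond the top? For the carbon-carbon contact, C5-C6 reaches half of its change at 45% of the stretch of the path in which the bonds change. For the oxygen-carbon contact, O3-C9 reaches half of its change at 58% of that stretch.

What remains is the product end of the stretch, where the thing to check is whether both contacts have reached ordinary single-bond distances and where the energy stands. There, at 97% of the stretch of the path in which the bonds change the electronic energy at B3LYP-D3(BJ)/def2-SVP in the gas phase is 39.7 kcal/mol below the complex of the two partners, with C5-C6 at 1.54 Å (bond order 0.99), O3-C9 at 1.49 Å (0.93).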